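Which bonds have to be made and broken in `CC(=O)c1ccc([C@H:2]2[CH:5]=[CH:7][CH2:9][O:3][S@@:6]2=O)cc1>>CC(=O)c1ccc(/[CH:2]=[CH:5]/[CH:7]=[CH2:9])cc1.O=[S:6]=[O:3]`, and what sits at the reacting atoms?

The step drawn here, read from left to right, is a retro-hetero-Diels-Alder loss of sulfur dioxide from a sultine to a diene.

C2-S6 and C9-O3 are the two bonds that break. C2-C5 rises to a double bond, C7-C9 rises to a double bond, and O3-S6 rises to a double bond, while C5-C7 drops to a single bond.

The reactant is a six-membered ring of C2, C5, C7, C9, O3 and S6. Going round it, C2 is joined to S6 and to C5, C5 carries a double bond to C7, C7 is joined to the methylene carbon C9, C9 is bonded to O3, and O3 is bonded to S6, which closes the ring. S6 also bears an unlabelled oxygen through a double bond outside the ring. C2 carries one hydrogen and a phenyl ring, and that phenyl ring has an acetyl group in the para position to C2. C5 and C7 bear one hydrogen each, and C9 bears two. C2 and S6 are both stereocentres as drawn. The acetyl group and the phenyl ring hold none of the bonds that change.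

At the saddle point the reacting atoms form a ring of six atoms, and the shape is exo.

The new diene has its double bonds at C2-C5, drawn trans, and at C7-C9, linked through the single bond C5-C7, with the phenyl ring on C2 and a methylene end at C9. S6 leaves as sulfur dioxide, holding O3 and the unlabelled oxygen.

The geometries come from B3LYP-D3(BJ)/def2-SVP; the barriers, electronic energies in the gas phase, count from the reactant at its lowest located minimum.

From B3LYP-D3(BJ)/def2-SVP to ωB97M-V/def2-TZVP this step's barrier goes from 17.3 kcal/mol to 25.4 kcal/mol: by +8.1 kcal/mol.

Of its class 78 steps are computed alike: for them that move has a median of +5.6 kcal/mol, and eight of ten lie between +3.5 kcal/mol and +8.1 kcal/mol: this step lies at the upper edge of that span.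

For a next step of this class computed alike: add the class's median to the barrier at B3LYP-D3(BJ)/def2-SVP and allow for 2.5 kcal/mol: so near the sum came to the barrier at ωB97M-V/def2-TZVP in eight of ten or more of these steps.

This step's own sum, 22.9 kcal/mol, misses its barrier at ωB97M-V/def2-TZVP by 2.5 kcal/mol: within the allowance.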